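`C[C:9]#[CH:2].C1CC1[S:7][OH:6]>>C/[CH:9]=[CH:2]/[S@:7](C1CC1)=[O:6]`

`C[C:9]#[CH:2].CC[S:7][OH:6]>>CC[S@@:7](/[CH:2]=[CH:9]/C)=[O:6]`

The two reactions drawn here belong to one class: read from left to right, each is a syn addition of a sulfenic acid to an alkyne over five centres, giving the vinyl sulfoxide.

One group separates the two reactions: S7 carries a cyclopropyl ring of three carbons in the cyclopropyl member and an open ethyl chain in the ethyl member. Both members start from propyne, whose end carbon C2 carries one hydrogen and whose inner carbon C9 carries the methyl group. The partner is a sulfenic acid, with sulfur S7 singly bonded to O6 and H6 sitting on O6. In both members the O6-H6 bond breaks, the C9-H6 bond forms and the C2-S7 bond forms. The C9-C2 triple bond becomes a double bond, and so does the S7-O6 single bond. The changed group sits directly on S7, an atom that gains a bond to carbon. The products are vinyl sulfoxides: O6 remains on sulfur, C2 bears the sulfur, and C9 bears the former H6 and the methyl group, with the methyl group and sulfur drawn on opposite sides of the double bond.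

The energies at both levels rest on the geometries optimised at B3LYP-D3(BJ)/def2-SVP; two barriers that lie 1.0 kcal/mol or less apart count as too close to call; all barriers here are electronic energies in the gas phase; for either member a barrier is the height above the separated molecules. At M06-2X/def2-TZVP one finds a barrier of 19.2 kcal/mol for the cyclopropyl member and of 17.7 kcal/mol for the ethyl member; the ethyl member's is the lower by 1.5 kcal/mol. The cyclopropyl member comes to a barrier of 19.0 kcal/mol at ωB97M-V/def2-TZVP, the ethyl member to one of 17.1 kcal/mol; the ethyl member's is the lower by 1.9 kcal/mol. The barriers move by -0.2 kcal/mol for the cyclopropyl member and by -0.6 kcal/mol for the ethyl member between M06-2X/def2-TZVP and ωB97M-V/def2-TZVP: the gap (the ethyl member's barrier less the cyclopropyl member's) goes from -1.5 kcal/mol to -1.9 kcal/mol and so moves by 0.4 kcal/mol. For the 279 pairs counted in this class, which 200 reactions make up, a gap moves by 0.2 kcal/mol in the median where a barrier moves by 0.7 kcal/mol (sizes alone), and by 0.5 kcal/mol or less in eight pairs of ten; 136 of the pairs have a gap that is called at M06-2X/def2-TZVP: at ωB97M-V/def2-TZVP the order is kept in 125 of these, turned round in none and too close to call in 11; the count takes in this pair too. For a further pair of this class, the gap at M06-2X/def2-TZVP carries over to ωB97M-V/def2-TZVP as it is, within 0.5 kcal/mol in eight cases of ten; a single barrier is another matter: its median move, 0.7 kcal/mol, is at least twice the gap's, 0.2 kcal/mol; what is counted is what the change of level does to a pair's gap, not the error of either level. The gap of this pair moves by 0.4 kcal/mol, which lies within the 0.5 kcal/mol that covers eight cases of ten; the ethyl member has the lower barrier at M06-2X/def2-TZVP and at ωB97M-V/def2-TZVP alike: the order holds.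

How often such an estimate holds was counted on some computed cases of the class; for further cases it may hold less often.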